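The forecaster saw the two drawn reactants, the product, the list of bonds that change and the level asked for; it saw no geometry and no energy of the calculation. The reaction is `N#C[C:6]#[N+:4][O-:8].COC(=O)[C:3](Cl)=[CH2:5]>>COC(=O)[C@@:3]1(Cl)[C:6](C#N)=[N:4][O:8][CH2:5]1`. In what follows, partner A is `N#C[C:6]#[N+:4][O-:8]`, which bears N4, C6 and O8, and partner B is `[CH2:5]=[C:3](Cl)C(=O)OC`, which bears C3 and C5. The drawings show what has to happen. C6 bears the cyano group and is joined to N4, which in turn bears O8. C3 bears the chlorine atom and the ester group, and C5 is the methylene end of the alkene. C6-C3 forms and O8-C5 forms, so a ring closes. In the product that ring has five members, and C3 has become a carbon with four non-hydrogen neighbours. C3-C5 drops to a single bond, and C6-N4 drops from a triple to a double bond.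

From these structures the forecaster reasoned toward a barrier. It thought that the cyano group makes the dipole electron poor and reactive, and that the ester and the chlorine make the alkene electron poor as well. Two partners of that kind should pair badly, so the barrier was expected to be of middling height. The forecaster argued that bringing two molecules together would add an entropic cost to the free energy.

On the two new bonds, the forecaster judged C5 to be the exposed and electrophilic end of the alkene, and it thought O8 to be the nucleophilic end of the dipole. The bond from oxygen to the methylene carbon should therefore be the shorter of the two at the saddle point. The bond from C6 to the doubly substituted C3 was expected to stay long. With both new bonds still long and the old bonding hardly touched, the forecaster concluded that the transition state would come early. The forecaster expected the ring closure to be strongly exergonic.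

The geometry comes before the energies. At the saddle point the reacting atoms form a ring of five atoms, with the ester carbonyl group s-cis to the reacting C3-C5 double bond. The optimised structure has C6-C3 at 2.23 Å at the transition state. For this carbon-carbon distance, the forecast of 2.40 Å for C6-C3 was 0.17 Å too long. The other contact is found with O8-C5 at 2.18 Å. The forecast of 2.12 Å for O8-C5 was 0.06 Å too short, which counts as a hit. For scale, the closed ring shows C6-C3 at 1.51 Å at the product end of the path and O8-C5 at 1.45 Å.

The question of height needs a convention: unless something else is named, an energy here is a free energy (harmonic, 1 M) at ωB97M-V/def2-TZVP on geometries from B3LYP-D3(BJ)/def2-SVP in the gas phase, and a barrier is counted from the separated molecules. The barrier can be split into what each partner pays and what the pair gets back. Bending the dipole takes 22.2 kcal/mol of electronic energy to distort partner A into its transition-state shape at B3LYP-D3(BJ)/def2-SVP in the gas phase. The alkene needs 5.4 kcal/mol of electronic energy to distort partner B into its transition-state shape at B3LYP-D3(BJ)/def2-SVP in the gas phase. Against these stands an electronic interaction energy of -16.9 kcal/mol between the two distorted partners at the transition state at B3LYP-D3(BJ)/def2-SVP in the gas phase. In the calculation, the 22.2 kcal/mol of electronic energy to distort partner A, the 5.4 kcal/mol of electronic energy to distort partner B and the electronic interaction energy of -16.9 kcal/mol between them add up to the barrier of 10.7 kcal/mol in electronic energy above the separated molecules at B3LYP-D3(BJ)/def2-SVP in the gas phase. The addition then has a barrier of 23.8 kcal/mol in free energy (harmonic, 1 M) above the separated molecules at ωB97M-V/def2-TZVP//B3LYP-D3(BJ)/def2-SVP in the gas phase. On this quantity, the blind forecast of 22.0 kcal/mol for the barrier in free energy (harmonic, 1 M) above the separated molecules at ωB97M-V/def2-TZVP//B3LYP-D3(BJ)/def2-SVP in the gas phase was 1.8 kcal/mol too low, which counts as a hit. The ring closure itself has a reaction energy of -33.9 kcal/mol in free energy (harmonic, 1 M) between the separate, relaxed molecules of the two sides at ωB97M-V/def2-TZVP//B3LYP-D3(BJ)/def2-SVP in the gas phase.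

What remains is how far the bonding has moved at the saddle point. Here bond orders are Wiberg bond orders in the IAO basis and charges are IAO charges, at B3LYP-D3(BJ)/def2-SVP. The computed structure carries a bond order of 0.28 for C6-C3 at the transition state and a bond order of 0.28 for O8-C5. For the three other bonds whose computed order changes, the analysis finds a bond order of 1.99 for C6-N4, a bond order of 1.55 for C3-C5 and a bond order of 1.45 for N4-O8, though this last bond is drawn single in both reactant and product. Expressed as progress, on average the two forming bonds stand at 30% of their change in bond order. As to the position of the saddle point on the path, the blind forecast that the transition state would be early holds: the transition state is early.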